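In `c1ccc([C:1]#[N+:4][CH2-:5])cc1.NC(=O)[CH:7]=[CH2:6]>>NC(=O)[C@H:7]1[C:1](c2ccccc2)=[N:4][CH2:5][CH2:6]1` the bonds to make are C1-C7 and C5-C6, and no bond breaks outright. The step drawn here, read from left to right, is a 1,3-dipolar cycloaddition of a nitrile ylide to an alkene.

Start with the nitrile ylide. C1 is the nitrile carbon: it carries the phenyl ring, has no hydrogen and is triple-bonded to N4. N4 has just two neighbours, C1 and C5, and bears the formal positive charge. C5 is a terminal methylene carbon with two hydrogens and the formal negative charge. The chain C1, N4, C5 is the three-atom unit of the ylide, and its ends, C1 and C5, are the atoms that take the new bonds.

The alkene is acrylamide. C6 is its terminal methylene carbon, with two hydrogens. C7 is the inner alkene carbon: it has one hydrogen and carries the primary amide group, whose carbonyl carbon is bonded straight to C7. C7-C6 is the one carbon-carbon double bond of this molecule, and it drops to a single bond.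

Note the pairing as drawn: C1 bonds to C7, and C5 bonds to C6. The two substituted carbons become neighbours, and so do the two methylene carbons. No bond of the phenyl ring or the amide group changes as drawn, and nothing leaves: every atom of both molecules ends up in the product.

New in the product is a five-membered ring of C1, N4, C5, C6 and C7, with a double bond between C1 and N4 and no formal charge on N4 or C5. C1 bears the phenyl ring, and C7, with its amide group and one hydrogen, is a new stereocentre, drawn as a single configuration.

Electronic energies in the gas phase, barriers from the complex of the two partners; both levels on geometries from B3LYP-D3(BJ)/def2-SVP. Counted from the separated molecules this step's barrier at B3LYP-D3(BJ)/def2-SVP is negative, -3.3 kcal/mol: the two first bind to a complex 9.2 kcal/mol below them, and the saddle point still lies below where they started; so the barriers here count from that complex. One caution: in a basis of this size each partner borrows the other's basis functions once the two are close, which lowers the complex and the transition state by a few kcal/mol against the separated molecules (basis-set superposition). At B3LYP-D3(BJ)/def2-SVP this step's barrier is 5.9 kcal/mol, at B3LYP-D3(BJ)/def2-TZVP 5.6 kcal/mol: a move by -0.3 kcal/mol. Among the 193 steps of its class computed alike the median move is +0.3 kcal/mol; between -0.3 kcal/mol and +0.7 kcal/mol lie eight of ten: this step lies at the lower edge of that span. Between B3LYP-D3(BJ)/def2-SVP and B3LYP-D3(BJ)/def2-TZVP the class's median move is small, +0.3 kcal/mol: on a next step of this class computed alike it is the allowance that counts: 0.6 kcal/mol around the barrier at B3LYP-D3(BJ)/def2-SVP with the median added, as in eight of ten or more of these steps. This step's own sum, 6.2 kcal/mol, misses its barrier at B3LYP-D3(BJ)/def2-TZVP by 0.6 kcal/mol: within the allowance; with nothing added the two barriers lie 0.3 kcal/mol apart; this step is one of the 193 steps counted.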